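Read the drawing before anything else: `C=[C:7]=[CH:1]C.C[CH:8](C)[C:3](=O)O>>C=[C:7]([C@H:1](C)[C:3](=O)O)[CH:8](C)C`. In the allene, C7 is the central carbon, with a methylene end on one side and C1 on the other, and C1 carries a methyl group. In the acid, C8 carries two methyl groups and is joined to C3, the carboxyl carbon. The drawn change is plain: C8-C3 breaks, C8-C7 and C3-C1 form, and C1-C7 drops to a single bond. The reacting atoms make a ring of four atoms.

What might one expect from this? The forecaster reasoned that C8-C3 was a strong bond with no low-energy path open to it, mistaking it for a bond between two saturated carbons when C3 is in fact the unsaturated carboxyl carbon. It judged that breaking this bond while building two new ones through a four-membered array would be strongly disfavoured, and it expected the barrier to reflect that cost. The forecaster thought that C7 was the most reactive site and could reach C8 while the old bond stayed largely intact. It therefore expected C8-C7 to change before C8-C3. The forecaster pictured C3 then swinging onto C1 in a distinct migration, so it concluded that the path would run in two stages. It judged that the transition state would be late because the costly cleavage would need considerable progress in the C8-C7 contact.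

None of that should be taken on trust. What follows is electronic energy at B3LYP-D3(BJ)/def2-SVP in the gas phase wherever nothing else is named, with each barrier counted from the complex of the two partners. Bond orders are Wiberg bond orders in the IAO basis.

How far apart do C3 and C1 stand near the start of the stretch? 4% into the stretch of the path in which the bonds change, the electronic energy at B3LYP-D3(BJ)/def2-SVP in the gas phase stands at 41.4 kcal/mol above the complex of the two partners; C8-C7 is 2.66 Å long (bond order 0.01), C3-C1 is 2.13 Å long (0.16), C8-C3 is 1.54 Å long (0.94).

Where does the transition state lie? The transition state comes at 44% of the stretch of the path in which the bonds change.

And what do C8-C7, C3-C1 and C8-C3 look like at that summit? 44% into the stretch of the path in which the bonds change, the electronic energy at B3LYP-D3(BJ)/def2-SVP in the gas phase stands at 93.3 kcal/mol above the complex of the two partners; C8-C7 is 2.41 Å long (bond order 0.19), C3-C1 is 1.62 Å long (0.74), C8-C3 is 1.90 Å long (0.57). As for the position of the transition state, the blind forecast that the transition state would be late does not hold: the three forming and breaking bonds have made 46% of their change in bond order at the transition state, on average: by that measure (under 40% early, over 60% late) it is central; where it lies on the way, in per cent of the stretch, is another measure.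

How high is that summit? One answer from the calculation is a 95.0 kcal/mol barrier in electronic energy above the complex of the two partners at ωB97M-V/def2-TZVP//B3LYP-D3(BJ)/def2-SVP in the gas phase. For the path itself it offers a 93.3 kcal/mol barrier in electronic energy above the complex of the two partners at B3LYP-D3(BJ)/def2-SVP in the gas phase. The blind forecast of 70.0 kcal/mol for the barrier in electronic energy above the complex of the two partners at B3LYP-D3(BJ)/def2-SVP in the gas phase was 23.3 kcal/mol too low.

Do the three bonds change together or one after the other? Along the path C8-C3 lags behind C3-C1, and along the path C8-C7 lags behind C3-C1.

Where does each bond reach the middle of its change? C3-C1 reaches half of its change at 30% of the stretch of the path in which the bonds change; C8-C3 reaches half of its change at 48% of that stretch; C8-C7 reaches half of its change at 57% of that stretch. The guess that C3 would swing onto C1 after C7 had reached C8 does not hold. The blind forecast that the path would run in two stages does not hold: along the path the bonds change in one stage. The forecast that C8-C7 would change before C8-C3 along the path is one that the numbers lean against: they put C8-C3 ahead, though not by enough on every measure for a firm call.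

The point at 44% of the stretch of the path in which the bonds change is not the path's end: its energy stands 120.2 kcal/mol above the minimum at the product end of the path. The step carries a -26.9 kcal/mol reaction energy in electronic energy between the minima at the two ends of the path at B3LYP-D3(BJ)/def2-SVP in the gas phase.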